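`Br[C:9]#[N+:7][O-:4].COC[C:3](C(=O)OC)=[CH2:5]>>COC[C@@:3]1(C(=O)OC)[O:4][N:7]=[C:9](Br)[CH2:5]1`

`[CH:9]#[N+:7][O-:4].COC[C:3](C(=O)OC)=[CH2:5]>>COC[C@@:3]1(C(=O)OC)[O:4][N:7]=[CH:9][CH2:5]1`

Taken from left to right as drawn, the one reaction is a 1,3-dipolar cycloaddition of a nitrile oxide to an alkene and so is the other.

The alkene is the same in the bromo member and the hydrogen member: C3 carries the ester group and a methoxymethyl arm, and C5 is a methylene end, joined to C3 by a double bond. Facing it on the left-hand side stands a nitrile oxide, a chain of three atoms: C9 is triple-bonded to N7, and N7 is singly bonded to O4, with a plus charge on N7 and a minus charge on O4. The right-hand side of each reaction is one molecule with a five-membered ring. Its ring atoms in order are C3, O4, N7, C9 and C5. The new bonds are C9-C5 and O4-C3, two bonds that the left-hand side does not have. C5-C3 drops to a single bond, and C9-N7 drops to a double bond. The two charges are gone from the right-hand side. The one group that differs stands on C9: a bromine atom in the bromo member, a hydrogen atom in the hydrogen member. That puts it directly on an atom whose bonds change, on both sides of the reaction. On the left-hand side C9 is the end of the chain; on the right-hand side it is a ring carbon between N7 and C5.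

The four numbers rest on the structures optimised at B3LYP-D3(BJ)/def2-SVP; two reaction energies within 1.0 kcal/mol of each other are too close to call; otherwise the more negative one is named as the lower; both reaction energies are defined alike: the difference between the separate, relaxed molecules of the two sides, with the left-hand side subtracted; the reaction energies compared are electronic ones, for the gas phase.

Taken at M06-2X/def2-TZVP, the reaction energy is -52.3 kcal/mol in the bromo member's case and -44.7 kcal/mol in the hydrogen member's; the difference comes to 7.6 kcal/mol, and the lower value belongs to the bromo member.

At ωB97M-V/def2-TZVP the bromo member shows a reaction energy of -57.3 kcal/mol, the hydrogen member one of -48.6 kcal/mol; the difference comes to 8.7 kcal/mol, and the lower value belongs to the bromo member.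

The hydrogen member's reaction energy less the bromo member's equals the energy of an exchange on paper, in which the hydrogen member's reaction runs forwards and the bromo member's backwards.

As the level changes, the bromo member's reaction energy shifts by -5.0 kcal/mol, the hydrogen member's by -3.9 kcal/mol; the difference was +7.6 kcal/mol and becomes +8.7 kcal/mol: a change of 1.1 kcal/mol.

The count for this class covers 865 pairs built from 961 reactions: signs aside, the median is 4.3 kcal/mol for a reaction energy's shift and 0.3 kcal/mol for a difference's change, and 0.7 kcal/mol bounds the change in eight pairs out of ten; ranking is possible at M06-2X/def2-TZVP for 595 pairs: at ωB97M-V/def2-TZVP the ranking comes out the same in 561, opposite in none, too close to call in 34; that count includes this pair.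

On a further pair from this class, estimate the difference at ωB97M-V/def2-TZVP by the one at M06-2X/def2-TZVP; eight times out of ten the two lie within 0.7 kcal/mol; in 561 of the 595 ranked pairs the lower member stays the same; one reaction energy alone shifts by 4.3 kcal/mol in the median, at least double the 0.3 kcal/mol of a difference; the 0.7 kcal/mol reflects how the differences scatter, not how accurate either level is.

For this pair the rule is off by 1.1 kcal/mol, a miss outside the 0.7 kcal/mol that covers eight pairs in ten; the ranking is the same both times: the bromo member lies lower at M06-2X/def2-TZVP and at ωB97M-V/def2-TZVP.

How often such an estimate holds was counted on some computed cases of the class; for further cases it may hold less often.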